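`C[C:8]1(C)[O:5][CH:4]=[C:1]1c1ccc(C(F)(F)F)cc1>>C[C:8](C)=[C:1](c1ccc(C(F)(F)F)cc1)[CH:4]=[O:5]`

`C[C:8]1(C)[O:5][CH:4]=[C:1]1C(=O)C(F)(F)F>>C[C:8](C)=[C:1](C(=O)C(F)(F)F)[CH:4]=[O:5]`

The pair shown is made of two reactions of a single class: from left to right as drawn, a four-electron ring opening of a 2H-oxete each time.

Both reactions share one skeleton, and that is the place to start: each left-hand side holds the same four-membered ring of three carbons and one oxygen, with two methyl groups on one ring carbon and a lone hydrogen on another. Going round the ring, the atoms are O5, C4, C1 and C8. C8 carries the two methyl groups, C4 carries the hydrogen, and C4 and C1 share the ring's double bond. Each right-hand side is an open chain: C4 and O5 now make an aldehyde, and that aldehyde hangs on C1, which is double-bonded to C8. The same bond changes apply to both members. O5-C8 breaks, so the ring is gone. O5-C4 rises to a double bond, C1-C8 rises to a double bond, and C4-C1 drops to a single bond.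

The one group that changes is the one on C1, an atom whose bonds change, and it stands on C1 on both sides of the arrow. In the 4-(trifluoromethyl)phenyl member, C1 bears a benzene ring with a trifluoromethyl group para to the point of attachment. In the trifluoroacetyl member, C1 bears a ketone carbonyl carbon, which carries the trifluoromethyl group. The trifluoromethyl carbon stands five bonds from C1 in the 4-(trifluoromethyl)phenyl member and two bonds from C1 in the trifluoroacetyl member.

A reaction energy is, for both members, the difference between the reactant and the product, each at its lowest located minimum, left-hand side subtracted from right-hand side; reactants and products keep their gas-phase structures, and the solvent model is applied to these in a single-point calculation; only the medium changes; the reaction energies stay electronic and at B3LYP-D3(BJ)/def2-SVP; lower means further towards the negative; at 1.0 kcal/mol or less apart, two reaction energies are too close to call.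

The reaction energies in the gas phase are -18.4 kcal/mol (the 4-(trifluoromethyl)phenyl member) and -13.3 kcal/mol (the trifluoroacetyl member); the 4-(trifluoromethyl)phenyl member's reaction energy is the lower of the two, by 5.1 kcal/mol.

Taken in a conductor-like polarizable continuum model of toluene, the reaction energy is -18.5 kcal/mol in the 4-(trifluoromethyl)phenyl member's case and -13.4 kcal/mol in the trifluoroacetyl member's; the difference comes to 5.1 kcal/mol, and the lower value belongs to the 4-(trifluoromethyl)phenyl member.

Subtracting the 4-(trifluoromethyl)phenyl member's reaction energy from the trifluoroacetyl member's gives the energy of a formal exchange: the trifluoroacetyl member's reaction forwards, the 4-(trifluoromethyl)phenyl member's backwards.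

On going from the gas phase to the conductor-like model of toluene the reaction energy of the 4-(trifluoromethyl)phenyl member shifts by -0.1 kcal/mol, the one of the trifluoroacetyl member by -0.1 kcal/mol; the difference is +5.1 kcal/mol both times: unchanged to the tenth.

Within the class (368 counted pairs from 264 reactions), signs aside, the median is 0.5 kcal/mol for a reaction energy's shift and 0.3 kcal/mol for a difference's change, and 0.6 kcal/mol bounds the change in eight pairs out of ten; ranking is possible in the gas phase for 303 pairs: in the conductor-like model of toluene the ranking comes out the same in 295, opposite in none, too close to call in 8; that count includes this pair.

Given a further pair from this class, take the difference as it stands in the gas phase and use that value in the conductor-like model of toluene: eight pairs out of ten stay within 0.6 kcal/mol; in 295 of the 303 ranked pairs the lower member stays the same; one reaction energy alone shifts by 0.5 kcal/mol in the median, more than the 0.3 kcal/mol of a difference but short of double; what is measured is the change of medium, not the error of the continuum model.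

The rule holds exactly here: the difference is the same to the tenth at both settings; the 4-(trifluoromethyl)phenyl member stays the lower member, in the gas phase and in the conductor-like model of toluene.

How often such an estimate holds was counted on some computed cases of the class; for further cases it may hold less often.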